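The two starting molecules are `[CH:4]#[N+:2][CH2-:1]` and `COC(=O)O[CH:8]=[CH2:7]`. In the first, N2 carries a formal positive charge and stands between the two reacting carbons. C4 bears one hydrogen and a triple bond to N2, while C1 is a methylene end with a formal negative charge. Neither of these carbons carries any group beyond its hydrogens. In the second molecule a double bond joins C7 and C8. C7 is a bare methylene end, and C8 bears one hydrogen and the oxygen of the methyl carbonate group. The one substituent on any of the reacting carbons stands on C8.

Which ends can meet? The three-atom unit offers two ends and the double bond offers two, and that allows two pairings. Each pairing closes a five-membered ring. Path 1 joins C4 to C7 and C1 to C8: `[CH:4]#[N+:2][CH2-:1].COC(=O)O[CH:8]=[CH2:7]>>COC(=O)O[C@H:8]1[CH2:1][N:2]=[CH:4][CH2:7]1`. Its product, `COC(=O)O[C@@H:8]1[CH2:7][CH:4]=[N:2][CH2:1]1`, has C8 bonded to C1, and C1 bonded to N2. Path 2 joins C4 to C8 and C1 to C7: `[CH:4]#[N+:2][CH2-:1].COC(=O)O[CH:8]=[CH2:7]>>COC(=O)O[C@@H:8]1[CH:4]=[N:2][CH2:1][CH2:7]1`. Its product, `COC(=O)O[C@@H:8]1[CH:4]=[N:2][CH2:1][CH2:7]1`, has C8 bonded to C4, the carbon doubly bonded to N2. On both paths C7-C8 drops to a single bond and N2-C4 drops to a double bond.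

Which pairing should the structures prefer? The forecaster reasoned that the carbonate oxygen would donate into the double bond and place the larger coefficient of its filled orbital on C7. The forecaster argued that the empty orbital of the three-atom unit would be concentrated on C4. Matching these large coefficients should pair C4 with C7 and leave C1 to bond with C8. The forecaster thought that electrostatics should point the same way, with the negatively polarised C1 going onto the charge-depleted C8. Path 2 was expected to force a poorly matched pairing. The forecaster expected that path 1 would have the lower barrier. Unless something else is named, an energy here is an electronic energy at ωB97M-V/def2-TZVP on geometries from B3LYP-D3(BJ)/def2-SVP in the gas phase and a barrier is counted from the separated molecules. The blind forecast that path 1 would have the lower barrier does not hold: the barrier in electronic energy above the separated molecules at ωB97M-V/def2-TZVP//B3LYP-D3(BJ)/def2-SVP in the gas phase on path 2, 7.1 kcal/mol, and that on path 1, 7.4 kcal/mol, are about the same.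

What do the two saddle points look like? Bond orders are Wiberg bond orders in the IAO basis, at B3LYP-D3(BJ)/def2-SVP. The optimised structure on path 1 has 2.38 Å for C4-C7 and 2.45 Å for C1-C8 at the transition state of path 1. C4-C7 stands at 27% of its change in bond order, and C1-C8 stands at 25% of its change in bond order. Read side by side, at the transition state of path 1, C4-C7 and C1-C8 are about equally far along.

The same question goes to path 2. Its optimised structure has 2.39 Å for C4-C8 and 2.45 Å for C1-C7 at the transition state of path 2. C4-C8 stands at 26% of its change in bond order, and C1-C7 stands at 26% of its change in bond order. For this pairing, C1-C7 and C4-C8 are about equally far along at the transition state of path 2.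

Where do the two saddle points stand between the starting molecules and the rings? In the calculation, the transition state is early in both paths.

What separates the two barriers? The barrier in electronic energy above the separated molecules at ωB97M-V/def2-TZVP//B3LYP-D3(BJ)/def2-SVP in the gas phase of path 1 and that of path 2 lie 0.3 kcal/mol apart, which counts as about the same. On these energies, path 2 and path 1 lie too close to name a winner.

The energies from the geometry optimisations themselves come next, and the barrier in electronic energy above the separated molecules at B3LYP-D3(BJ)/def2-SVP in the gas phase on path 2, 4.6 kcal/mol, and that on path 1, 4.8 kcal/mol, are about the same.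

One question remains: how do the two rings compare with the separated molecules? The reaction energy in electronic energy between the separate, relaxed molecules of the two sides at ωB97M-V/def2-TZVP//B3LYP-D3(BJ)/def2-SVP in the gas phase on path 2, -76.0 kcal/mol, is higher than that on path 1, -78.2 kcal/mol.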